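When a four-membered ring loses two hydrogens from one of its carbons, how much does the barrier depend on the kind of calculation, and what do I allow for on a next step of the same class?

Let us begin with the drawing of the step and with what sits on its named atoms: `[H]/N=C1/C(C)(C)[CH2:3][O:2]1>>[H]/N=C1/C(C)(C)[C-:3]=[O+:2]1.[H][H]`.

What is called its class here: steps of two public data sets, computed anew, whose bonds form, break and change in order between the same elements and in the same pattern as this one's.

The reactant, `[H]/N=C1\[O:2][CH2:3]C1(C)C`, is a neutral molecule built on a four-membered ring of one oxygen and three carbons. Going round that ring, the oxygen is bonded on one side to a methylene carbon and on the other to a carbon that bears an imine group outside the ring. The fourth ring member joins those two carbons and carries two methyl groups. The labels fall on the methylene end: C3 is the methylene carbon, with H3a and H3b as its two hydrogens, and O2 is the ring oxygen bonded to it. Next to C3, then, stands the carbon with the two methyl groups, and next to O2 stands the imine carbon. The imine nitrogen carries one hydrogen of its own, and neither it nor the methyl groups have a bond that changes.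

Two bonds break in this step, C3-H3a and C3-H3b, and one forms, H3a-H3b, between the two hydrogens that leave C3. They depart as a molecule of dihydrogen, `[H][H]`. At the saddle point three of the four named atoms form a ring, C3, H3a and H3b, and the changing bond C3-O2 lies outside it. C3-O2 rises to a double bond, and in the product, `[H]/N=C1\[O+:2]=[C-:3]C1(C)C`, that double bond lies within the ring. C3 now bears no hydrogen and a formal negative charge, and O2 bears a formal positive charge.

Counted from the minimum at the reactant end of the path: electronic energies, gas phase, geometries from B3LYP-D3(BJ)/def2-SVP throughout.

At B3LYP/def2-SVP this step's barrier is 96.1 kcal/mol, at B3LYP-D3(BJ)/def2-SVP 95.6 kcal/mol: a move by -0.5 kcal/mol.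

Eight of ten of the 75 steps of its class computed alike show a move between -0.9 kcal/mol and -0.5 kcal/mol, with a median of -0.7 kcal/mol: this step lies at the upper edge of that span.

The barrier at B3LYP/def2-SVP with the class's median added came within 0.2 kcal/mol of the barrier at B3LYP-D3(BJ)/def2-SVP in eight of ten or more of these steps: allow for as much on a next step of the class.

This step's own sum, 95.4 kcal/mol, misses its barrier at B3LYP-D3(BJ)/def2-SVP by 0.2 kcal/mol: within the allowance; with nothing added the two barriers lie 0.5 kcal/mol apart; this step is itself among the 75 steps counted.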